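Let us put the step on the board: `C[B-:2](C)([CH2:4][CH:3]=[CH2:6])[NH+:1]=[CH2:8]>>C[B:2](C)[NH:1][CH2:8][CH2:6][CH:3]=[CH2:4]`. B2 carries two methyl groups and the allyl chain, attached through C4, and it is also bonded to N1. N1 bears one hydrogen and is joined by a double bond to the methylene end C8. B2 has a formal minus charge and N1 a formal plus charge. Along the allyl chain, C4 is the methylene on boron, C3 is the middle carbon and C6 is the terminal carbon of the double bond.

Reading across the arrow, C6-C8 forms and C4-B2 breaks. C3-C4 rises to a double bond, C6-C3 drops to a single bond, and N1-C8 drops to a single bond. The product carries no formal charges. As drawn, from left to right, this step is a transfer of the allyl group from boron to the imine carbon within the adduct of an allylborane with an imine, over a ring of six, giving an aminoborane.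

The optimisation at B3LYP-D3(BJ)/def2-SVP in gas phase gives us the structures of the saddle point and of the minima on both sides. At that saddle point, B2, N1, C8, C6, C3 and C4 form a ring of six atoms, and its shape is a boat. Every other level on our board is a single point on those structures. How high is the barrier, what separates the two sides, and how far do these numbers differ from level to level?

Barriers are counted from the reactant at its lowest located minimum; unless something else is named they are given in electronic energy, in the gas phase, at B3LYP-D3(BJ)/def2-SVP. The calculation gives a barrier in electronic energy above the reactant at its lowest located minimum at B3LYP-D3(BJ)/def2-SVP in the gas phase that comes to 9.3 kcal/mol. For the two sides we write a reaction energy of -32.0 kcal/mol in electronic energy between the separate, relaxed molecules of the two sides at B3LYP-D3(BJ)/def2-SVP in the gas phase.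

Now we take other basis sets under the same functional. The step here shows a barrier in electronic energy above the reactant at its lowest located minimum at B3LYP-D3(BJ)/6-31G(d)//B3LYP-D3(BJ)/def2-SVP in the gas phase that comes to 9.4 kcal/mol. Beside it stands a reaction energy of -31.7 kcal/mol in electronic energy between the separate, relaxed molecules of the two sides at B3LYP-D3(BJ)/6-31G(d)//B3LYP-D3(BJ)/def2-SVP in the gas phase. Set against B3LYP-D3(BJ)/def2-SVP, B3LYP-D3(BJ)/6-31G(d)//B3LYP-D3(BJ)/def2-SVP moves the barrier, counted from the reactant at its lowest located minimum, by 0.1 kcal/mol, which counts as about the same, both in electronic energy in the gas phase.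

What does the next basis set give? We compute a barrier in electronic energy above the reactant at its lowest located minimum at B3LYP-D3(BJ)/def2-TZVP//B3LYP-D3(BJ)/def2-SVP in the gas phase that comes to 9.8 kcal/mol. Next to that barrier we write a reaction energy of -31.1 kcal/mol in electronic energy between the separate, relaxed molecules of the two sides at B3LYP-D3(BJ)/def2-TZVP//B3LYP-D3(BJ)/def2-SVP in the gas phase. Set against B3LYP-D3(BJ)/def2-SVP, B3LYP-D3(BJ)/def2-TZVP//B3LYP-D3(BJ)/def2-SVP moves the barrier, counted from the reactant at its lowest located minimum, by 0.5 kcal/mol, which counts as about the same, both in electronic energy in the gas phase.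

We turn to a different functional, which we take with two basis sets. The first entry is a barrier in electronic energy above the reactant at its lowest located minimum at ωB97X-D/6-311+G(d,p)//B3LYP-D3(BJ)/def2-SVP in the gas phase that comes to 13.3 kcal/mol. Its companion is a reaction energy of -33.2 kcal/mol in electronic energy between the separate, relaxed molecules of the two sides at ωB97X-D/6-311+G(d,p)//B3LYP-D3(BJ)/def2-SVP in the gas phase. Set against B3LYP-D3(BJ)/def2-SVP, ωB97X-D/6-311+G(d,p)//B3LYP-D3(BJ)/def2-SVP raises the barrier, counted from the reactant at its lowest located minimum, by 4.0 kcal/mol, both in electronic energy in the gas phase.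

And the second basis set? The step carries a barrier in electronic energy above the reactant at its lowest located minimum at ωB97X-D/def2-TZVP//B3LYP-D3(BJ)/def2-SVP in the gas phase that comes to 13.3 kcal/mol. For the two sides we note a reaction energy of -33.2 kcal/mol in electronic energy between the separate, relaxed molecules of the two sides at ωB97X-D/def2-TZVP//B3LYP-D3(BJ)/def2-SVP in the gas phase. Set against B3LYP-D3(BJ)/def2-SVP, ωB97X-D/def2-TZVP//B3LYP-D3(BJ)/def2-SVP raises the barrier, counted from the reactant at its lowest located minimum, by 4.0 kcal/mol, both in electronic energy in the gas phase.

A third functional remains, on one basis set. Here the calculation arrives at a barrier in electronic energy above the reactant at its lowest located minimum at ωB97M-V/def2-TZVP//B3LYP-D3(BJ)/def2-SVP in the gas phase that comes to 13.7 kcal/mol. We put beside it a reaction energy of -32.1 kcal/mol in electronic energy between the separate, relaxed molecules of the two sides at ωB97M-V/def2-TZVP//B3LYP-D3(BJ)/def2-SVP in the gas phase. Set against B3LYP-D3(BJ)/def2-SVP, ωB97M-V/def2-TZVP//B3LYP-D3(BJ)/def2-SVP raises the barrier, counted from the reactant at its lowest located minimum, by 4.4 kcal/mol, both in electronic energy in the gas phase.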